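`O=C[C:2]([CH:7]=[CH2:4])=[CH2:9].Brc1ccc(C[CH:5]=[O:3])cc1`

On the diene, a formyl group sits on C2. C2 is joined by a double bond to the methylene end C9 and by a single bond to C7, which is double bonded to the methylene end C4. On the other partner, the carbonyl carbon C5 carries O3, a hydrogen and a methylene that leads to a benzene ring with a bromine in the para position.

What do the drawn structures say will change? The reaction is `O=C[C:2]([CH:7]=[CH2:4])=[CH2:9].Brc1ccc(C[CH:5]=[O:3])cc1>>O=C[C:2]1=[CH:7][CH2:4][O:3][C@H:5](Cc2ccc(Br)cc2)[CH2:9]1`. As drawn, from left to right, this step is a hetero-Diels-Alder reaction of a diene with a heterodienophile. Two bonds form, C9-C5 and C4-O3. C2-C7 rises to a double bond, while C9-C2, C7-C4 and C5-O3 each drop to a single bond. The product holds a six-membered ring of C2, C7, C4, O3, C5 and C9, with the formyl group still on C2.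

How high should the barrier be? The forecaster reasoned that a carbonyl would be a poor partner for an all-carbon diene. It expected the formyl group to lower the diene's occupied orbital further, so that neither direction of electron demand would be strongly favoured. Without catalysis, the barrier should stand noticeably above that of a comparable carbon-carbon dienophile.

How much energy should the step release? The forecaster reasoned that two pi bonds would be traded for two sigma bonds, one of them a carbon-oxygen bond. It expected the conjugation between C2-C7 and the formyl group to soften the loss of diene conjugation. The forecaster argued that the strong carbon-oxygen pi bond would make the step less exothermic than an all-carbon counterpart. The step should still run downhill.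

Now the climb itself. What follows is electronic energy at ωB97M-V/def2-TZVP on geometries from B3LYP-D3(BJ)/def2-SVP in the gas phase, with each barrier counted from the separated molecules, wherever nothing else is named. The transition state computed for this step is the exo one. The calculation finds a barrier that comes to 23.0 kcal/mol in electronic energy above the separated molecules at ωB97M-V/def2-TZVP//B3LYP-D3(BJ)/def2-SVP in the gas phase. On the height of the climb, the blind forecast of 27.0 kcal/mol for the barrier in electronic energy above the separated molecules at ωB97M-V/def2-TZVP//B3LYP-D3(BJ)/def2-SVP in the gas phase was 4.0 kcal/mol too high.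

Does that figure depend on the level? One set of structures, the saddle point and the minima on both sides as optimised at B3LYP-D3(BJ)/def2-SVP, gives a barrier in electronic energy above the separated molecules in the gas phase of 17.0 kcal/mol at B3LYP-D3(BJ)/def2-SVP, 20.5 kcal/mol at B3LYP-D3(BJ)/def2-TZVP, 15.2 kcal/mol at PBE0-D3(BJ)/def2-SVP, 20.6 kcal/mol at ωB97X-D/def2-SVP and 23.0 kcal/mol at ωB97M-V/def2-TZVP. The next question is the shift against the level of the geometries. Going from B3LYP-D3(BJ)/def2-SVP to B3LYP-D3(BJ)/def2-TZVP//B3LYP-D3(BJ)/def2-SVP, in electronic energy in the gas phase, raises the barrier, counted from the separated molecules, by 3.5 kcal/mol. Going from B3LYP-D3(BJ)/def2-SVP to PBE0-D3(BJ)/def2-SVP//B3LYP-D3(BJ)/def2-SVP, in electronic energy in the gas phase, lowers the barrier, counted from the separated molecules, by 1.8 kcal/mol. Going from B3LYP-D3(BJ)/def2-SVP to ωB97X-D/def2-SVP//B3LYP-D3(BJ)/def2-SVP, in electronic energy in the gas phase, raises the barrier, counted from the separated molecules, by 3.6 kcal/mol.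

Where does the step lead? The path ends on a -26.8 kcal/mol reaction energy in electronic energy between the minima at the two ends of the path at ωB97M-V/def2-TZVP//B3LYP-D3(BJ)/def2-SVP in the gas phase. It shows a -24.1 kcal/mol reaction energy in electronic energy between the minima at the two ends of the path at B3LYP-D3(BJ)/def2-SVP in the gas phase. It also carries a -33.1 kcal/mol reaction energy in electronic energy between the separate, relaxed molecules of the two sides at ωB97M-V/def2-TZVP//B3LYP-D3(BJ)/def2-SVP in the gas phase. The blind forecast of -22.0 kcal/mol for the reaction energy in electronic energy between the separate, relaxed molecules of the two sides at ωB97M-V/def2-TZVP//B3LYP-D3(BJ)/def2-SVP in the gas phase was 11.1 kcal/mol too high.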